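Which bonds have to be made and which broken, label by label, in `[BH3-:9][NH3+:1].C[C:3](Cc1ccccn1)=[O:7]>>[BH2:9][NH2:1].C[C@H:3](Cc1ccccn1)[OH:7]`?

The step drawn here, read from left to right, is a transfer of two hydrogens from an amine borane to a carbonyl group.

Two bonds form, H1-O7 and H9-C3. Two bonds break, H1-N1 and B9-H9. C3-O7 drops to a single bond.

What does the amine borane bring to this? The molecule `[BH3-:9][NH3+:1]` has two heavy atoms, B9 and N1, joined to each other. B9 bears three hydrogens, H9 among them, and a formal negative charge. N1 bears three hydrogens, H1 among them, and a formal positive charge. So the two hydrogens that leave sit on neighbouring atoms of one molecule, H9 on boron and H1 on nitrogen.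

What sits at the carbonyl group of the partner? The ketone `C[C:3](=[O:7])Cc1ccccn1` has C3 doubly bonded to O7. Beside O7, C3 carries a methyl group and a methylene group. The methylene group links C3 to a six-membered pyridine ring, at the ring carbon next to the ring nitrogen. No bond of the methyl group, the methylene group or the ring stands among those that change.

Which atom receives which hydrogen? H9 ends on C3 and H1 ends on O7.

What is new in the products? The alcohol `C[C@@H:3]([OH:7])Cc1ccccn1` has a new hydroxyl group at O7, and C3 is now a stereocentre as drawn, bearing the former H9, O7, the methyl group and the methylene group. In `[BH2:9][NH2:1]`, B9 and N1 are still joined, each bears two hydrogens, and neither carries a formal charge.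

Geometries from B3LYP-D3(BJ)/def2-SVP; on them electronic energies in the gas phase, barriers from the complex of the two partners. Counted from the separated molecules this step's barrier at B3LYP-D3(BJ)/def2-SVP is 1.0 kcal/mol: the two first bind to a complex 15.6 kcal/mol below them, and it is from that complex that the climb to the saddle point starts; so the barriers here count from it. Keep basis-set superposition in mind: with a double-zeta basis, partners that sit close use each other's basis functions, so the complex and the saddle point both come out a few kcal/mol too low relative to the separated molecules.

16.6 kcal/mol at B3LYP-D3(BJ)/def2-SVP, 18.8 kcal/mol at ωB97M-V/def2-TZVP: this step's barrier moves by +2.2 kcal/mol between the two. The 155 steps of its class computed alike show +3.4 kcal/mol in the median for that change, eight of ten between +2.4 kcal/mol and +4.3 kcal/mol: this step lies under the lower end of that span. A next step of this class computed alike: its barrier at B3LYP-D3(BJ)/def2-SVP plus the class's median, give or take 1.0 kcal/mol, is what to expect at ωB97M-V/def2-TZVP: it held in eight of ten or more of these steps. On this step itself 16.6 kcal/mol with the median added gives 20.0 kcal/mol, 1.2 kcal/mol from the 18.8 kcal/mol at ωB97M-V/def2-TZVP: outside that allowance; taken as it is, the barrier at B3LYP-D3(BJ)/def2-SVP misses that at ωB97M-V/def2-TZVP by 2.2 kcal/mol; this step is one of the 155 steps counted.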